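`O=[c:3]1[o:9][n:1][c:6]([CH2:8]c2ccc(-c3cc(F)cc(F)c3)cc2)[o:2]1`

Which bonds change in this step, and what can I carry from it to a further step of its class?

Let us start with what sits on the reacting atoms as drawn. C6 carries the methylene carbon C8, and C8 carries a benzene ring whose para position bears a second phenyl ring with two fluorines, each meta to the link between the rings. C3 carries a carbonyl oxygen outside the ring, and N1 carries no group outside the ring. The step as drawn is `O=[c:3]1[o:9][n:1][c:6]([CH2:8]c2ccc(-c3cc(F)cc(F)c3)cc2)[o:2]1>>O=[C:3]=[O:9].Fc1cc(F)cc(-c2ccc([CH2:8][N:1]=[C:6]=[O:2])cc2)c1`. As drawn, from left to right, this step is a loss of carbon dioxide from a dioxazolone to an isocyanate (the Lossen type).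

On the left stands one molecule, built round a five-membered ring of two carbons, C3 and C6, two oxygens, O2 and O9, and one nitrogen, N1. N1 and O9 are ring neighbours, and O2 bridges C3 and C6. On the right stand two molecules. One is carbon dioxide, made of C3, O9 and the carbonyl oxygen. The other is the isocyanate, in which C6 stands between N1 and O2. C8-N1 forms, and it places the methylene carbon and its two aryl rings on nitrogen. C8-C6 breaks, N1-O9 breaks and C3-O2 breaks. C6-O2 rises to a double bond, and O9-C3 rises to a double bond.

Energies, geometries and harmonic frequencies alike come from B3LYP-D3(BJ)/def2-SVP, gas phase; in this class one molecule becomes two; both reaction energies are differences between the separate, relaxed molecules of the two sides, product side less reactant side. For this step the calculation gives a reaction energy of -38.6 kcal/mol in electronic energy and of -41.1 kcal/mol with zero-point energy: its correction is -2.5 kcal/mol. Every vibration keeps some energy even at absolute zero, its zero-point energy; one molecule ends as two, so some vibrations have turned into free motion, and the product side holds less zero-point energy. Class aside, over 8,144 computed steps in which one molecule becomes two, none larger than 24 non-hydrogen atoms, the median of the corrections is -3.8 kcal/mol and four in five fall between -5.0 kcal/mol and -2.4 kcal/mol; a step of an unknown class can go by this: take 3.8 kcal/mol off its electronic reaction energy, give or take 1.4 kcal/mol. In this one class 256 steps are counted: median correction -2.6 kcal/mol, four fifths of them between -2.8 kcal/mol and -2.5 kcal/mol; the step told here stands at the upper end of that range. To estimate the reaction energy with zero-point energy of a further step of this class, take 2.6 kcal/mol off its electronic reaction energy and allow 0.2 kcal/mol, that range's farthest reach from its median; such a margin covers the correction alone and says nothing of how accurate either reaction energy is. On this step the coarser rule gives -42.4 kcal/mol against -41.1 kcal/mol computed: 1.3 kcal/mol apart, inside the coarser rule's margin of 1.4 kcal/mol. Worked with the class's median, -38.6 kcal/mol less 2.6 kcal/mol comes to -41.2 kcal/mol, 0.1 kcal/mol from the computed -41.1 kcal/mol, inside the class's margin of 0.2 kcal/mol; the nearer estimate is the class's.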